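The drawing comes first, with the reacting atoms labelled: `O=C(c1ccc[c:2]([N+:7]#[C-:3])c1)C(F)(F)F>>O=C(c1ccc[c:2]([C:3]#[N:7])c1)C(F)(F)F`.

What sits on the reacting atoms? C2 is a carbon of a benzene ring, and in the reactant it carries the isocyano group through N7. C3 is the terminal carbon of that group, and N7 is its only neighbour. N7 has two neighbours, C2 and C3. The drawing places a positive formal charge on N7 and a negative formal charge on C3.

What sits next to them? On either side of C2 stands a ring carbon bearing hydrogen. One of these two separates C2 from the ring carbon that carries the trifluoroacetyl group, a ketone carbonyl joined to the ring on one side and to a trifluoromethyl group on the other. That group stands meta to C2, and the drawing labels none of its atoms.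

What kind of step do the two structures make?

As drawn, from left to right, this step is a rearrangement of an isocyanide to a nitrile.

Which bonds change? Two do: C2-C3 forms and C2-N7 breaks. C3 and N7 are joined by a triple bond on both sides of the arrow, and what turns round is the way this pair is attached to the ring. In the reactant C2 is bonded to N7; in the product C2 is bonded to C3. N7 ends as the terminal atom, bonded to C3 alone, and the product carries the cyano group on C2. The formal charges of the reactant are gone, for the product as drawn shows none at C3 or N7.

What stays as it was? The benzene ring, the ketone carbonyl and the trifluoromethyl group appear unchanged on both sides, and the group still stands meta to C2. A single molecule goes in and a single molecule comes out, with the same atoms in both.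

A bond's progress is the share made of its change in Wiberg bond order from end to end of the path; the energies, electronic, in the gas phase, at B3LYP-D3(BJ)/def2-SVP, count from the minimum at the reactant end of the path. 42.4 kcal/mol is the barrier, -19.0 kcal/mol the reaction energy. The saddle point in numbers: C2-C3 1.64 Å (bond order 0.67) and C2-N7 1.77 Å (bond order 0.46). There the two forming and breaking bonds have come 60% of their way on the mean; in its class, 195 steps computed alike, the median is 61% and eight of ten lie between 53% and 62%: this step lies inside that span. Three classes computed alike, in the order of their median reaction energies, each with that median and with the median of how far the bonds have come at its saddle points: a 1,3-dipolar cycloaddition of a sulfine (a thiocarbonyl oxide) to an alkyne, 405 steps: -57.5 kcal/mol, 30%; this step's class, 195 steps: -19.3 kcal/mol, 61%; a retro-Diels-Alder loss of an alkyne from a 7-oxanorbornadiene to a furan, 90 steps: +11.2 kcal/mol, 60%. At the more reliable ωB97M-V/def2-TZVP the median reaction energy for the 1,3-dipolar cycloaddition of a sulfine to an alkyne would be about -50 kcal/mol in place of -57.5 kcal/mol.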